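The bonds to be made and broken, named by their atom labels, are read from the step as drawn: `N#C[C:8]#[N+:6][N-:1]c1ccccc1.FC(F)(F)[N:4]=[CH2:7]>>N#C[C:8]1=[N:6][N:1](c2ccccc2)[CH2:7][N:4]1C(F)(F)F`. As drawn, from left to right, this step is a 1,3-dipolar cycloaddition of a nitrile imine to an imine. On the left stand two molecules. The nitrile imine `N#C[C:8]#[N+:6][N-:1]c1ccccc1` contains the chain C8, N6, N1, drawn with a triple bond between C8 and N6, a formal positive charge on N6 and a formal negative charge on N1. A cyano group sits on C8 and a phenyl group on N1. The imine `[CH2:7]=[N:4]C(F)(F)F` has a double bond between N4 and C7; N4 carries a trifluoromethyl group, and C7 is a methylene end with two hydrogens. On the right stands one molecule, `N#C[C:8]1=[N:6][N:1](c2ccccc2)[CH2:7][N:4]1C(F)(F)F`, with a five-membered ring of three nitrogens and two carbons, in the sequence C8, N6, N1, C7, N4. Two bonds form: C8-N4 joins the carbon end of the chain to the nitrogen of the imine, and N1-C7 joins the nitrogen end of the chain to the methylene carbon. No atom leaves a partner in the drawing. C8-N6 drops to a double bond, and N4-C7 drops to a single bond. The two formal charges are absent from the product. There, C8 has three neighbours: N6, N4 and the carbon of the cyano group. N1 is singly bonded to N6, C7 and the phenyl ring, and N4 to C7, C8 and the carbon of the trifluoromethyl group. C7 keeps its two hydrogens and stands between N1 and N4. Both levels are run on one set of geometries, from B3LYP-D3(BJ)/def2-SVP; each reaction energy is taken between the separate, relaxed molecules of the two sides; electronic energies in the gas phase are used throughout. For this step the calculation gives a reaction energy of -59.0 kcal/mol at M06-2X/def2-TZVP and of -62.8 kcal/mol at ωB97M-V/def2-TZVP: the reaction energy shifts by -3.8 kcal/mol. In this class, with 49 steps counted, the shift has a median of -2.6 kcal/mol, eight of ten from -3.2 kcal/mol to -1.9 kcal/mol; among those counted, this step lies under that span. As to a further step of the class, the estimate of the reaction energy at ωB97M-V/def2-TZVP is the value at M06-2X/def2-TZVP less 2.6 kcal/mol, give or take 0.7 kcal/mol, as far as that span reaches from the median; such a margin covers the move from one level to the other and says nothing of the error left at the second. Worked on this step, -59.0 kcal/mol less 2.6 kcal/mol makes -61.6 kcal/mol; at ωB97M-V/def2-TZVP the calculation gives -62.8 kcal/mol; the two values lie 1.2 kcal/mol apart, outside the margin.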